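In `CO[C:1](CCC/[CH:9]=[CH:7]/[CH:8]=[CH2:4])=[CH2:2]>>CO[C@@:1]12CCC[C@@H:9]1[CH:7]=[CH:8][CH2:4][CH2:2]2`, two bonds have to be made, C4-C2 and C9-C1, and no pair of bonded atoms has to come apart. The step drawn here, read from left to right, is an intramolecular Diels-Alder reaction. The reactant `[CH2:4]=[CH:8]/[CH:7]=[CH:9]/CCC[C:1](=[CH2:2])OC` is a single open chain with two reacting parts. One is a diene running over C9, C7, C8 and C4, with double bonds between C9 and C7 and between C8 and C4. The other is the alkene of C1 and C2. Three methylene groups form the tether from C1 to C9. C4 and C2 are both terminal methylene carbons, C1 carries a methoxy group and the tether, and C9 carries one hydrogen and the tether. The product `CO[C@:1]12[CH2:2][CH2:4][CH:8]=[CH:7][C@H:9]1CCC2` has a six-membered ring and a five-membered ring that share one bond. The shared bond is C9-C1, and the three methylene groups of the tether complete the ring that holds no double bond. C2-C1, C7-C9 and C4-C8 each drop to a single bond. C8-C7 rises to a double bond, the one double bond of the product. C1 and C9 are both stereocentres in the product as drawn. Electronic energies in the gas phase are used throughout; the geometries come from B3LYP-D3(BJ)/def2-SVP and stay the same at both levels; a reaction energy is the difference between the reactant and the product, each at its lowest located minimum. At M06-2X/def2-TZVP this step's reaction energy is -29.5 kcal/mol; at ωB97M-V/def2-TZVP it is -32.7 kcal/mol; the shift is -3.2 kcal/mol. Within the class, over 360 counted steps, shifts run from -4.0 kcal/mol to -2.5 kcal/mol in eight cases of ten, with a median of -3.2 kcal/mol; this step, one of those counted, lies inside that span. On a further step of the class, take 3.2 kcal/mol off its reaction energy at M06-2X/def2-TZVP to estimate the one at ωB97M-V/def2-TZVP, with a margin of 0.8 kcal/mol, as far as that span reaches from the median; the margin is on the shift between the two levels alone, not on how accurate either level is. On this step -29.5 kcal/mol less 3.2 kcal/mol gives -32.7 kcal/mol, which is the value computed at ωB97M-V/def2-TZVP to the tenth.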